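The ring of reacting atoms at the saddle point of `CCC[N-:2]/[N+:8](C)=[N:9]/C.FC(F)(F)[C:5]#[CH:3]>>CCC[N:2]1[N:8](C)[N:9](C)[C:5](C(F)(F)F)=[CH:3]1` has five members: N2, N8, N9, C5 and C3. As drawn, from left to right, this step is a 1,3-dipolar cycloaddition of an azimine to an alkyne. The azimine `CCC[N-:2]/[N+:8](C)=[N:9]/C` supplies three of these atoms, a chain of nitrogens running N2, N8, N9. N2 stands at one end of this chain and carries a propyl group and the formal negative charge. N8, the central nitrogen, carries a methyl group and the formal positive charge; it is joined to N2 by a single bond and to N9 by a double bond. N9 stands at the other end of the chain, carries a methyl group as well and has no formal charge. Each of the three nitrogens bears one alkyl group. The alkyne `FC(F)(F)[C:5]#[CH:3]` supplies the other two atoms, C5 and C3, joined by a triple bond. C5 is the internal carbon of the alkyne and bears the trifluoromethyl group, whose three fluorines are attached to the carbon next to C5. C3 is the terminal carbon and bears one hydrogen.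

Two bonds form as drawn. N9-C5 forms between the methyl-bearing nitrogen and the carbon with the trifluoromethyl group. N2-C3 forms between the propyl-bearing nitrogen and the carbon with the hydrogen. No bond breaks as drawn. N9-N8 drops to a single bond, and C5-C3 drops to a double bond. N2-N8 is drawn as a single bond on both sides of the arrow. In the product `CCC[N:2]1[N:8](C)[N:9](C)[C:5](C(F)(F)F)=[CH:3]1` the formal charges on N2 and N8 are gone: N2 is bonded to N8, N8 to N9, N9 to C5, C5 to C3, and C3 back to N2. Every reacting atom keeps its group: propyl on N2, methyl on N8 and on N9, trifluoromethyl on C5, hydrogen on C3. The pair joined by N9-C5 therefore carries a methyl group and the trifluoromethyl group, and the pair joined by N2-C3 carries a propyl group and a hydrogen. The two forming bonds, N9-C5 and N2-C3, are the ones to watch along the path from the saddle point to both ends.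

A bond's progress is the share made of its change in Wiberg bond order from end to end of the path; the energies, electronic, in the gas phase, at B3LYP-D3(BJ)/def2-SVP, count from the complex of the two partners. 12.2 kcal/mol is the barrier, -49.1 kcal/mol the reaction energy. The saddle point in numbers: N9-C5 2.19 Å (bond order 0.31) and N2-C3 2.13 Å (bond order 0.35). At the saddle point the two forming bonds have come 31% of their way on the mean; its class, 158 steps computed alike, has a median of 30%, with eight of ten from 28% to 32%: this step lies at the upper edge of that span, within a point of its end. These steps split at their median reaction energy, -51.5 kcal/mol: the more downhill half has its saddle points at a median of 29%, the other half at 30%: within a point of each other: in this class the two halves do not part; this step is of the less downhill half. The 87 classes computed alike, cut in three by their median reaction energies: in the most downhill third (-107.9 kcal/mol to -31.5 kcal/mol) the classes' saddle points lie at a median of 27%, in the middle third at 39%, in the third at the uphill end (-9.5 kcal/mol to +39.7 kcal/mol) at 51%; this step's class, at -51.5 kcal/mol, is of the first third; for related steps textbooks know this direction, the more downhill the earlier the saddle point, as the Hammond postulate. Eight of ten or more of the steps of this step's class keep within 2 points of its median; allow for as much on a next step of the class.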